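I start with the groups on the reacting atoms. My structure is `C/[CH:3]=[CH:7]/[CH2:9][O:6]/[CH:1]=[CH:5]/c1ccccc1F`. C5 carries the fluorophenyl ring, with the fluorine ortho on that ring. C3 carries the methyl group. C1 and C7 each carry one hydrogen. C9 is a methylene end, and it is tied to O6. O6 links that methylene to C1. I see two double bonds, C5-C1 and C7-C3, and both are drawn trans. The oxygen sits between them, with C9 as the one saturated carbon in the chain.

Now I commit to the change. The reaction as drawn is `C/[CH:3]=[CH:7]/[CH2:9][O:6]/[CH:1]=[CH:5]/c1ccccc1F>>C[C@H:3]([CH:7]=[CH2:9])[C@H:5](c1ccccc1F)[CH:1]=[O:6]`. This is a Claisen rearrangement. C5-C3 forms and O6-C9 breaks. C1-O6 rises to a double bond, and C9-C7 rises to a double bond. C5-C1 drops to a single bond, and C7-C3 drops to a single bond. I read the product like this: C1 and O6 become an aldehyde group on C5, and C7 and C9 become a vinyl group on C3. The methyl group stays on C3 and the fluorophenyl ring stays on C5.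

Where is the fork? Both paths make and break the same bonds. They go by two names, chair and boat. The reacting atoms form a ring of six atoms at each transition state: C3, C7, C9, O6, C1 and C5. On the chair path these lie roughly as in the chair form of cyclohexane, and on the boat path roughly as in its boat form. The chair path leads to `[CH2:9]=[CH:7][C@@H:3](C)[C@@H:5]([CH:1]=[O:6])c1ccccc1F`. The boat path leads to `[CH2:9]=[CH:7][C@@H:3](C)[C@H:5]([CH:1]=[O:6])c1ccccc1F`. I compare the two drawings, and they differ at C5.

What would one expect from the structures alone? The forecaster reasoned that the changing bonds would be staggered in the chair. It expected the methyl group and the fluorophenyl ring to sit pseudo-equatorial there. In the boat the ends of the two fragments should eclipse. The forecaster pictured the hydrogens on C7 and C1 brought face to face across the ring. It expected a repulsion between the filled orbitals of the two fragments in the boat. The aryl group might lean over the allyl fragment in the boat and trim the gap a little. The forecaster judged that this would be a small effect. The forecaster expected that the chair path would have the lower barrier, and that the margin would be clear.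

What follows is electronic energy at ωB97M-V/def2-TZVP on geometries from B3LYP-D3(BJ)/def2-SVP in the gas phase, with each barrier counted from the reactant at its lowest located minimum, wherever nothing else is named. The blind forecast that the chair path would have the lower barrier holds: the barrier in electronic energy above the reactant at its lowest located minimum at ωB97M-V/def2-TZVP//B3LYP-D3(BJ)/def2-SVP in the gas phase on the boat path, 34.2 kcal/mol, is higher than that on the chair path, 30.5 kcal/mol. As to the size of the gap, the blind forecast of 3.5 kcal/mol for the gap by which the chair path would lie below the other, both barriers taken in electronic energy above the reactant at its lowest located minimum at ωB97M-V/def2-TZVP//B3LYP-D3(BJ)/def2-SVP in the gas phase, came out 0.2 kcal/mol too small, which counts as a hit.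

I state the outcome plainly. The chair path is favoured over the boat path, of the paths computed. In numbers, the barrier in electronic energy above the reactant at its lowest located minimum at ωB97M-V/def2-TZVP//B3LYP-D3(BJ)/def2-SVP in the gas phase of the chair path lies 3.7 kcal/mol below that of the boat path.

Now the products. The reaction energy in electronic energy between the reactant and the product, each at its lowest located minimum at ωB97M-V/def2-TZVP//B3LYP-D3(BJ)/def2-SVP in the gas phase on the boat path, -14.1 kcal/mol, and that on the chair path, -13.8 kcal/mol, are about the same.

Next I go inside the two saddle points. By bond order is meant the Wiberg bond order in the IAO basis, by charge the IAO charge, at B3LYP-D3(BJ)/def2-SVP. Where do they stand on the way from reactant to product? The transition state is central in both paths. The two paths are about the same in the mean share of their change in bond order that the two forming and breaking bonds have made, the charge on C5, the charge on O6, the charge on C9 and the charge on C3, all at the transition state.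

What differs, then? I take the boat path and look at its two drawn bonds. There, at the boat transition state, C5-C3 is less advanced than O6-C9. I turn to the chair path and ask the same thing. O6-C9 is further along than C5-C3 at the chair transition state. How evenly do the changes run at each saddle point? The synchronicity at the boat transition state, 0.53, is smaller than that at the chair transition state, 0.60.

One more pair of barriers remains for me to set side by side. The barrier in electronic energy above the reactant at its lowest located minimum at B3LYP-D3(BJ)/def2-SVP in the gas phase on the chair path, 24.7 kcal/mol, is lower than that on the boat path, 27.0 kcal/mol.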